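What the forecaster had: the two structures, the list of bonds that change, the level, the medium and the question. What it lacked: every number of the calculation, so no energy, no length and no bond order.

The step as drawn: `[H]/N=C(N)/[N:5]=[CH:6]\N>>[H]/N=C(\N)[NH:5][C-:6]=[NH2+]`. Reading left to right, H6 sits on C6 in the reactant and on N5 in the product. C6 and N5 are bonded to each other, and the reacting atoms C6, N5 and H6 form a ring of three atoms at the transition state. N5-H6 forms, C6-H6 breaks, and C6-N5 drops to a single bond. On the right, C6 carries a formal negative charge, and the nitrogen attached to it is drawn with a double bond and a formal positive charge. No bond on the other side of N5 is on the list of changes.

The forecaster reasoned that a shift of this kind would be costly in itself. It pictured the hydrogen passing through a bridging position with poor overlap on both sides. The forecaster thought that two amino groups would ease the cost of the product without removing the climb. It expected the product to lie above the conjugated reactant. The forecaster argued that the barrier would inherit both that uphill character and the penalty of the three-center geometry. The forecaster concluded that the transition state should be late, since the step would be uphill and the saddle point should then resemble the product. It pictured H6 as mostly transferred at that point. The forecaster expected C6-H6 to be stretched clearly past its normal length and the forming N5-H6 bond to be only modestly elongated. The forecaster assumed that the remainder of the molecule would be a spectator with no effect on that late character.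

Now the calculation, energies first. For these notes, energies are given in electronic energy at ωB97M-V/def2-TZVP//B3LYP-D3(BJ)/def2-SVP in the gas phase, unless something else is named, and a barrier is counted from the minimum at the reactant end of the path. The path runs in one stage. The two ends of that path are separated by a 27.2 kcal/mol reaction energy in electronic energy between the minima at the two ends of the path at ωB97M-V/def2-TZVP//B3LYP-D3(BJ)/def2-SVP in the gas phase. To get across, the molecule has to clear a barrier of 74.4 kcal/mol in electronic energy above the minimum at the reactant end of the path at ωB97M-V/def2-TZVP//B3LYP-D3(BJ)/def2-SVP in the gas phase. The blind forecast of 70.0 kcal/mol for the barrier in electronic energy above the minimum at the reactant end of the path at ωB97M-V/def2-TZVP//B3LYP-D3(BJ)/def2-SVP in the gas phase came out 4.4 kcal/mol too low.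

Next, the triangle itself, one side at a time. On the carbon side, the path starts from a C6-H6 distance of 1.10 Å at the reactant end of the path and reaches a C6-H6 distance of 1.30 Å at the transition state. The forecast of 1.40 Å for C6-H6 came out 0.10 Å too long, which counts as a hit.

The nitrogen side ends with an N5-H6 distance of 1.01 Å at the product end of the path, and the transition state has an N5-H6 distance of 1.24 Å at the transition state. The forecast of 1.26 Å for N5-H6 came out 0.02 Å too long, which counts as a hit.

Lengths alone leave open how far the electrons have moved, so bond orders and charges come next. One definition to keep straight: by bond order is meant the Wiberg bond order in the IAO basis, by charge the IAO charge, at B3LYP-D3(BJ)/def2-SVP. The optimised structure carries an N5-H6 bond order of 0.42 at the transition state and a C6-H6 bond order of 0.46, alongside a C6-N5 bond order of 1.45.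

Now the charges, atom by atom, each taken at both points. The migrating atom H6 carries 0.13 e on H6 at the reactant end of the path and then 0.30 e on H6 at the transition state. The atom it leaves, C6, shows 0.16 e on C6 at the reactant end of the path and then -0.07 e on C6 at the transition state. The atom it moves to, N5, shows -0.42 e on N5 at the reactant end of the path and then -0.41 e on N5 at the transition state.

Last question: where on the path does the transition state stand? N5-H6 stands at 45% of its change in bond order, and C6-H6 stands at 51% of its change in bond order. The two forming and breaking bonds have made 48% of their change in bond order on average. The blind forecast that the transition state would be late does not hold: the transition state is central.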